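What path does the step `c1cc([C@@H:11]2[CH:4]=[CH:6][CH2:5][CH:8]=[CH:2]2)ccn1>>c1cc(-[c:11]2[cH:4][cH:6][cH:5][cH:8][cH:2]2)ccn1.[H][H]` take, and how high is its barrier?

C11 carries H11 and the pyridine ring, joined through the ring carbon opposite the nitrogen. C5 carries H5 and one further hydrogen, and no other group. The ring neighbours of C11 are C4 and C2, and those of C5 are C6 and C8. C4-C6 and C8-C2 are drawn double in the reactant. The reactant holds two six-membered rings. As drawn, H11-C11 and C5-H5 break and H11-H5 forms. In the product the ring of C11 and C5 is a benzene ring. The step drawn here, read from left to right, is a loss of dihydrogen from a cyclohexa-1,4-diene to an arene.

From these structures the forecaster reasoned that both hydrogens would leave as one molecule with no intermediate, so the path should run in one stage. It reasoned that two strong carbon-hydrogen bonds would have to stretch before H11-H5 and the new benzene ring would pay that cost back. The forecaster expected the pyridine ring on C11 to ease the barrier slightly. The forecaster thought that H11-C11 would be the weaker of the two bonds, so H11-C11 should lengthen ahead of C5-H5. Both bonds should still be breaking in one transition state. That transition state should be central, with the two carbon-hydrogen bonds stretched and H11-H5 still long.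

Barriers are counted from the minimum at the reactant end of the path; unless something else is named they are given in electronic energy, in the gas phase, at B3LYP-D3(BJ)/def2-SVP. Bond orders are Wiberg bond orders in the IAO basis.

Along the path, follow H11 and H5 between C11 and C5: 26% into the stretch of the path in which the bonds change, the electronic energy at B3LYP-D3(BJ)/def2-SVP in the gas phase stands at 42.2 kcal/mol above the minimum at the reactant end of the path; H11-H5 is 1.20 Å long (bond order 0.24), H11-C11 is 1.40 Å long (0.62), C5-H5 is 1.35 Å long (0.65).

Where does the transition state lie? The transition state comes at 36% of the stretch of the path in which the bonds change. The blind forecast that the transition state would be central holds: judged by how far the bond changes have come, the transition state is central.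

The climb to that transition state comes out as a barrier of 45.3 kcal/mol in electronic energy above the minimum at the reactant end of the path at B3LYP-D3(BJ)/def2-SVP in the gas phase. Beside it stands a barrier of 48.7 kcal/mol in electronic energy above the minimum at the reactant end of the path at ωB97M-V/def2-TZVP//B3LYP-D3(BJ)/def2-SVP in the gas phase. On the height of the climb, the blind forecast of 42.0 kcal/mol for the barrier in electronic energy above the minimum at the reactant end of the path at B3LYP-D3(BJ)/def2-SVP in the gas phase lies 3.3 kcal/mol under the calculated value.

In what sequence do H11-C11 and C5-H5 change? The blind forecast that H11-C11 would change before C5-H5 along the path does not hold: along the path H11-C11 and C5-H5 change together. At the transition state, H11-C11 and C5-H5 are about equally far along. Bond by bond, H11-C11 is half changed at 36% of the stretch of the path in which the bonds change, and C5-H5 is half changed at 37% of that stretch. H11-H5 is half changed at 41% of that stretch.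

For the profile as a whole, the blind forecast that the path would run in one stage holds: the path has a single stage.

The atoms to look at now are again H11 and H5, with C11 and C5 beside them: 95% into the stretch of the path in which the bonds change, the electronic energy at B3LYP-D3(BJ)/def2-SVP in the gas phase stands at 19.8 kcal/mol above the minimum at the reactant end of the path; H11-H5 is 0.77 Å long (bond order 0.93), H11-C11 is 2.09 Å long (0.05), C5-H5 is 2.06 Å long (0.05).

At 95% of that stretch the path is not yet at its end: the energy there lies 26.2 kcal/mol above the minimum at the product end of the path. The overall balance is a reaction energy of -6.4 kcal/mol in electronic energy between the minima at the two ends of the path at B3LYP-D3(BJ)/def2-SVP in the gas phase.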